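Take the step as drawn: `c1ccc([N+:2](=[CH2:8])[O-:7])cc1.C1C[CH:1]=[CH:6]1>>c1ccc([N:2]2[CH2:8][C@H:6]3CC[C@H:1]3[O:7]2)cc1`. You start with what sits on the reacting atoms. N2 carries the phenyl ring, the oxygen O7 and the methylene end C8, with a formal positive charge on N2 and a formal negative charge on O7. And the other partner? C1 and C6 are the two alkene carbons of a four-membered ring; each bears one hydrogen and is joined to one ring methylene group. What must change? C8-C6 forms, O7-C1 forms, C8-N2 drops to a single bond, and C6-C1 drops to a single bond. The product holds a five-membered ring of N2, C8, C6, C1 and O7, fused to the four-membered ring, and the phenyl ring stays on N2. As drawn, from left to right, this step is a 1,3-dipolar cycloaddition of a nitrone to an alkene.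

Where do the structures come from? The saddle point and the minima on both sides were optimised at B3LYP-D3(BJ)/def2-SVP in gas phase, and every other level you meet here is a single point on those geometries. At the saddle point the reacting atoms form a ring of five atoms, and the shape is endo. Two questions are open. How high is the barrier at the geometry's own level, and how far does the number differ from level to level?

What follows is electronic energy at B3LYP-D3(BJ)/def2-SVP in the gas phase, with each barrier counted from the separated molecules, wherever nothing else is named. For this step the calculation gives a barrier of 3.7 kcal/mol in electronic energy above the separated molecules at B3LYP-D3(BJ)/def2-SVP in the gas phase. The overall change comes to a reaction energy of -45.5 kcal/mol in electronic energy between the separate, relaxed molecules of the two sides at B3LYP-D3(BJ)/def2-SVP in the gas phase.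

Now you keep the functional and change the basis set. What stands there? The saddle point comes out with a barrier of 3.7 kcal/mol in electronic energy above the separated molecules at B3LYP-D3(BJ)/6-31G(d)//B3LYP-D3(BJ)/def2-SVP in the gas phase. The two sides of the step are separated by a reaction energy of -45.2 kcal/mol in electronic energy between the separate, relaxed molecules of the two sides at B3LYP-D3(BJ)/6-31G(d)//B3LYP-D3(BJ)/def2-SVP in the gas phase. From B3LYP-D3(BJ)/def2-SVP to B3LYP-D3(BJ)/6-31G(d)//B3LYP-D3(BJ)/def2-SVP the barrier, counted from the separated molecules, moves by 0.0 kcal/mol: the two values count as about the same; both barriers are in electronic energy in the gas phase.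

Next you keep the basis set of the geometry's own level and turn to another functional. What do you find there? The single points yield a barrier of 11.7 kcal/mol in electronic energy above the separated molecules at B3LYP/def2-SVP//B3LYP-D3(BJ)/def2-SVP in the gas phase. For the whole step they yield a reaction energy of -39.4 kcal/mol in electronic energy between the separate, relaxed molecules of the two sides at B3LYP/def2-SVP//B3LYP-D3(BJ)/def2-SVP in the gas phase. From B3LYP-D3(BJ)/def2-SVP to B3LYP/def2-SVP//B3LYP-D3(BJ)/def2-SVP the barrier, counted from the separated molecules, rises by 8.0 kcal/mol; both barriers are in electronic energy in the gas phase.

Last comes a change of both functional and basis set. What number belongs to the saddle point now? You get a barrier of 11.1 kcal/mol in electronic energy above the separated molecules at ωB97X-D/def2-TZVP//B3LYP-D3(BJ)/def2-SVP in the gas phase. The step as a whole has a reaction energy of -44.4 kcal/mol in electronic energy between the separate, relaxed molecules of the two sides at ωB97X-D/def2-TZVP//B3LYP-D3(BJ)/def2-SVP in the gas phase. From B3LYP-D3(BJ)/def2-SVP to ωB97X-D/def2-TZVP//B3LYP-D3(BJ)/def2-SVP the barrier, counted from the separated molecules, rises by 7.4 kcal/mol; both barriers are in electronic energy in the gas phase.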